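`C[Si](C)(C)[C:3]1=[C:4](Cl)[CH2:9][S:2](=O)(=O)[CH2:5]1`

A trimethylsilyl group sits on C3 and a chlorine atom on C4 of the ring in `C[Si](C)(C)[C:3]1=[C:4](Cl)[CH2:9][S:2](=O)(=O)[CH2:5]1>>C[Si](C)(C)[C:3]([C:4](Cl)=[CH2:9])=[CH2:5].O=[S:2]=O`. The step drawn here, read from left to right, is a cheletropic loss of sulfur dioxide from a 3-sulfolene to a diene. The reactant is a five-membered ring of one sulfur atom and four carbon atoms. S2 carries two oxygen atoms as a sulfonyl group and is bonded to the two methylene carbons C5 and C9, and a double bond links C3 and C4. C5 is attached to the silyl-bearing C3, whereas C9 is attached to the chlorine-bearing C4, and the two carbon-sulfur bonds are therefore different as drawn. The product side holds two separate molecules. One is the open-chain diene, a chain of four carbon atoms in the sequence C5, C3, C4, C9, with C3 and C4 as its inner carbons and a methylene end at each terminus. The other is sulfur dioxide, in which S2 has no carbon partner. Two bonds break: C9-S2 and C5-S2. No new bond joins atoms that are apart in the reactant. C9-C4 rises to a double bond, C3-C5 rises to a double bond, and C4-C3 drops to a single bond. Reaction energies are differences between the separate, relaxed molecules of the two sides; the geometries come from B3LYP-D3(BJ)/def2-SVP and stay the same at both levels; all energies are electronic energies in the gas phase. This step's reaction energy is 19.4 kcal/mol at M06-2X/def2-TZVP and 19.8 kcal/mol at ωB97M-V/def2-TZVP; the shift is +0.4 kcal/mol. In this class, with 493 steps counted, the shift has a median of +0.8 kcal/mol, eight of ten from +0.4 kcal/mol to +1.5 kcal/mol; this step is among those counted and lies at the lower end of that span. As to a further step of the class, the reaction energy at ωB97M-V/def2-TZVP is estimated as the one at M06-2X/def2-TZVP plus 0.8 kcal/mol, usually to within 0.7 kcal/mol, that span's farthest reach from its median; that margin is on the change of level alone. This step by the rule: 19.4 kcal/mol plus 0.8 kcal/mol comes to 20.2 kcal/mol; the calculation at ωB97M-V/def2-TZVP has 19.8 kcal/mol; the difference, 0.4 kcal/mol, is inside the margin.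

How often such an estimate holds was counted on some computed cases of the class; for further cases it may hold less often.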